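`CC[C:5]([CH:8]=[CH2:9])=[CH2:6].O=C1OC[CH:1]=[CH:2]1`

Trust no barrier until it is clear what it describes. The bonds change in a ring of six atoms at the saddle point: C1, C2, C6, C5, C8 and C9. Four of them come from the diene `CC[C:5]([CH:8]=[CH2:9])=[CH2:6]`, which carries an ethyl group on C5. The other two belong to the ring alkene of the lactone `O=C1OC[CH:1]=[CH:2]1`, where C2 stands next to the carbonyl carbon. Two bonds form, C9-C1 and C6-C2. In the drawn structures C9-C8, C5-C6 and C1-C2 each drop to a single bond, while C8-C5 rises to a double bond. What results is `CC[C:5]1=[CH:8][CH2:9][C@@H:1]2COC(=O)[C@@H:2]2[CH2:6]1`, a new six-membered carbocycle sharing the C1-C2 edge with the five-membered lactone. The approach located in the calculation is the exo one.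

What has to be fixed before any energy is quoted? The convention: barriers are counted from the separated molecules; unless something else is named they are given in electronic energy, in the gas phase, at B3LYP-D3(BJ)/def2-SVP. The saddle point and the minima on both sides were optimised at that level; every other level is a single point on those structures.

How much of a quoted barrier belongs to this step, and how much to the level chosen? Which way does each change of level push it, and by how much?

Start with the same family of names, stripped of its added term and given another basis set: in electronic energy in the gas phase, the change from B3LYP-D3(BJ)/def2-SVP to B3LYP/6-31G(d)//B3LYP-D3(BJ)/def2-SVP raises the barrier, counted from the separated molecules, by 9.2 kcal/mol. Put the term back and keep that basis set: in electronic energy in the gas phase, the change from B3LYP-D3(BJ)/def2-SVP to B3LYP-D3(BJ)/6-31G(d)//B3LYP-D3(BJ)/def2-SVP moves the barrier, counted from the separated molecules, by 0.6 kcal/mol, which counts as about the same. Next a differently named level on that basis set: in electronic energy in the gas phase, the change from B3LYP-D3(BJ)/def2-SVP to M06-2X/6-31G(d)//B3LYP-D3(BJ)/def2-SVP raises the barrier, counted from the separated molecules, by 2.8 kcal/mol. Finally a return to the geometry's own basis set under another name: in electronic energy in the gas phase, the change from B3LYP-D3(BJ)/def2-SVP to PBE0-D3(BJ)/def2-SVP//B3LYP-D3(BJ)/def2-SVP lowers the barrier, counted from the separated molecules, by 1.5 kcal/mol.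

What, then, are the heights themselves? The reference value is a 13.9 kcal/mol barrier in electronic energy above the separated molecules at B3LYP-D3(BJ)/def2-SVP in the gas phase. In the same order as above, the single points begin with a 23.1 kcal/mol barrier in electronic energy above the separated molecules at B3LYP/6-31G(d)//B3LYP-D3(BJ)/def2-SVP in the gas phase. Then comes a 13.3 kcal/mol barrier in electronic energy above the separated molecules at B3LYP-D3(BJ)/6-31G(d)//B3LYP-D3(BJ)/def2-SVP in the gas phase. The third single point yields a 16.7 kcal/mol barrier in electronic energy above the separated molecules at M06-2X/6-31G(d)//B3LYP-D3(BJ)/def2-SVP in the gas phase. The closing entry is a 12.5 kcal/mol barrier in electronic energy above the separated molecules at PBE0-D3(BJ)/def2-SVP//B3LYP-D3(BJ)/def2-SVP in the gas phase.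

And what does the step return once the ring is closed? At the geometry's own level the calculation finds a -44.9 kcal/mol reaction energy in electronic energy between the separate, relaxed molecules of the two sides at B3LYP-D3(BJ)/def2-SVP in the gas phase. The single points supply a -36.4 kcal/mol reaction energy in electronic energy between the separate, relaxed molecules of the two sides at B3LYP/6-31G(d)//B3LYP-D3(BJ)/def2-SVP in the gas phase and a -44.3 kcal/mol reaction energy in electronic energy between the separate, relaxed molecules of the two sides at B3LYP-D3(BJ)/6-31G(d)//B3LYP-D3(BJ)/def2-SVP in the gas phase. The remaining two are a -48.9 kcal/mol reaction energy in electronic energy between the separate, relaxed molecules of the two sides at M06-2X/6-31G(d)//B3LYP-D3(BJ)/def2-SVP in the gas phase and a -55.0 kcal/mol reaction energy in electronic energy between the separate, relaxed molecules of the two sides at PBE0-D3(BJ)/def2-SVP//B3LYP-D3(BJ)/def2-SVP in the gas phase.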